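The forecaster thought of two new bonds closing in a single move on seeing the structures: `CC(=O)O/[C:3](=[CH:8]\COC[CH:2]=[CH2:7])[CH:4]=[CH2:1]>>CC(=O)O[C:3]1=[CH:4][CH2:1][CH2:7][C@@H:2]2COC[C@H:8]21`. As drawn, from left to right, this step is an intramolecular Diels-Alder reaction.

What does the drawing hold? The diene runs from C1 through C4 and C3 to C8, and the ester oxygen stands on C3. The alkene lies between C2 and C7, and C7 is its methylene end. A tether of methylene, oxygen and methylene joins C2 to C8. C8-C2 and C1-C7 are the bonds that form. The product holds a six-membered carbon ring fused to a five-membered ring that contains the oxygen of the tether.

How high should the barrier be? The forecaster reasoned that the ester oxygen would act as a donor and raise the reactivity of the diene. It expected the plain alkene to offer none of the strong help that an acceptor group would give. It argued that the short tether would bend more in the trans arrangement, and that this would add a penalty to the barrier.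

Which bond should be the shorter? The forecaster reasoned that the tether would pull C8 and C2 towards each other before the remote pair could approach. C8-C2 should then be the shorter and more advanced bond, and C1-C7 should stay long.

And the look of the transition state? The forecaster assumed a concerted step with partial bonds of ordinary length for this class. It concluded that the saddle point would stand roughly midway along the path, so that the transition state would be central.

What height does the calculation give? The level is ωB97M-V/def2-TZVP//B3LYP-D3(BJ)/def2-SVP in the gas phase, the energies are given in electronic energy and a barrier is counted from the reactant at its lowest located minimum, unless something else is named. The optimised saddle point has a single imaginary frequency of 466i cm-1. To reach it the reactant faces a barrier of 27.3 kcal/mol above the reactant at its lowest located minimum, in electronic energy at ωB97M-V/def2-TZVP//B3LYP-D3(BJ)/def2-SVP in the gas phase. The blind forecast of 27.0 kcal/mol for the barrier in electronic energy above the reactant at its lowest located minimum at ωB97M-V/def2-TZVP//B3LYP-D3(BJ)/def2-SVP in the gas phase lies 0.3 kcal/mol under the calculated value and counts as a hit. Beyond the saddle point comes a reaction energy that comes to -37.0 kcal/mol between the reactant and the product, each at its lowest located minimum, in electronic energy at ωB97M-V/def2-TZVP//B3LYP-D3(BJ)/def2-SVP in the gas phase.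

How long are the forming bonds at the saddle point? The computed structure has a C8-C2 distance of 2.19 Å at the transition state. The forecast of 2.12 Å for C8-C2 is 0.07 Å shorter than the calculated value and counts as a hit. The second new bond stands at a C1-C7 distance of 2.31 Å. The forecast of 2.50 Å for C1-C7 is 0.19 Å longer than the calculated value. Side by side, C8-C2 at the transition state, 2.19 Å, is shorter than C1-C7, 2.31 Å. The product end of the path has a C8-C2 distance of 1.53 Å at the product end of the path and a C1-C7 distance of 1.54 Å.

How far has the bonding changed at that point? Here, by bond order is meant the Wiberg bond order in the IAO basis, by charge the IAO charge, at B3LYP-D3(BJ)/def2-SVP. In the diene the calculation has a bond order of 1.33 for C3-C4 at the transition state, a bond order of 1.44 for C8-C3 and a bond order of 1.54 for C4-C1, and the alkene bond stands at a bond order of 1.53 for C2-C7. The path runs in one stage, and along the path C1-C7 and C8-C2 change together. C8-C2 has covered 34% of the way to its product bond order at the transition state. C1-C7 has covered 35% of the way to its product bond order. The two forming bonds have made 35% of their change in bond order on average. The blind forecast that the transition state would be central does not hold: the saddle point is early.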